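The ring in which the bonds change holds six atoms at the saddle point of `C/[CH:8]=[CH:2]/[CH:1]=[CH:3]/c1ccccc1.FC(F)[CH:6]=[O:4]>>C[C@@H:8]1[CH:2]=[CH:1][C@H:3](c2ccccc2)[C@H:6](C(F)F)[O:4]1`: C8, C2, C1 and C3 from the one molecule, C6 and O4 from the other. C8 carries the methyl group, C3 the phenyl group and C6 the difluoromethyl group. The step drawn here, read from left to right, is a hetero-Diels-Alder reaction of a diene with a heterodienophile. Reading the two sides, C3-C6 is a new bond and C8-O4 is a new bond. The drawn product has a six-membered ring containing O4. C6-O4 drops to a single bond, C3-C1 drops to a single bond and C2-C8 drops to a single bond, while C1-C2 rises to a double bond. The saddle point is endo, with the difluoromethyl group as the reference group.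

The saddle point and the minima on both sides were optimised at B3LYP-D3(BJ)/def2-SVP in gas phase; the other three levels are single points on those geometries. How high does each level place this one saddle point? What energy separates the two sides of the reaction at each level? Unless something else is named, an energy here is an electronic energy at B3LYP-D3(BJ)/def2-SVP in the gas phase and a barrier is counted from the separated molecules.

Begin with the shifts, taking the levels one at a time. Going from B3LYP-D3(BJ)/def2-SVP to M06-2X/6-31G(d)//B3LYP-D3(BJ)/def2-SVP, in electronic energy in the gas phase, raises the barrier, counted from the separated molecules, by 1.8 kcal/mol. The next level keeps that functional and changes the basis set. Going from B3LYP-D3(BJ)/def2-SVP to M06-2X/def2-TZVP//B3LYP-D3(BJ)/def2-SVP, in electronic energy in the gas phase, raises the barrier, counted from the separated molecules, by 6.4 kcal/mol. The remaining level returns to the basis set of the geometry's own level and changes the functional. Going from B3LYP-D3(BJ)/def2-SVP to ωB97X-D/def2-SVP//B3LYP-D3(BJ)/def2-SVP, in electronic energy in the gas phase, raises the barrier, counted from the separated molecules, by 3.0 kcal/mol.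

Now the barriers themselves, in the same sequence. The starting value is an 11.8 kcal/mol barrier at B3LYP-D3(BJ)/def2-SVP in the gas phase, in electronic energy, above the separated molecules. Next stands a 13.6 kcal/mol barrier at M06-2X/6-31G(d)//B3LYP-D3(BJ)/def2-SVP in the gas phase, in electronic energy, above the separated molecules. The same structures then carry an 18.2 kcal/mol barrier at M06-2X/def2-TZVP//B3LYP-D3(BJ)/def2-SVP in the gas phase, in electronic energy, above the separated molecules. The sequence closes with a 14.8 kcal/mol barrier at ωB97X-D/def2-SVP//B3LYP-D3(BJ)/def2-SVP in the gas phase, in electronic energy, above the separated molecules.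

The product side remains, with the levels again in that sequence. The calculation starts from a -30.4 kcal/mol reaction energy at B3LYP-D3(BJ)/def2-SVP in the gas phase, in electronic energy, between the separate, relaxed molecules of the two sides. Next stands a -38.6 kcal/mol reaction energy at M06-2X/6-31G(d)//B3LYP-D3(BJ)/def2-SVP in the gas phase, in electronic energy, between the separate, relaxed molecules of the two sides. The third entry is a -32.1 kcal/mol reaction energy at M06-2X/def2-TZVP//B3LYP-D3(BJ)/def2-SVP in the gas phase, in electronic energy, between the separate, relaxed molecules of the two sides. The sequence closes with a -37.6 kcal/mol reaction energy at ωB97X-D/def2-SVP//B3LYP-D3(BJ)/def2-SVP in the gas phase, in electronic energy, between the separate, relaxed molecules of the two sides.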